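The forecaster's first thought came from this drawing: `C/[N+:1]([CH2-:8])=[CH:4]\[C:9](C)=O.c1coc(C[C:7]#[CH:5])n1>>C[N:1]1[CH2:8][C:7](Cc2ncco2)=[CH:5][C@H:4]1[C:9](C)=O`. The forecaster thought that one transition state should build the new five-membered ring.

The step drawn here, read from left to right, is a 1,3-dipolar cycloaddition of an azomethine ylide to an alkyne.

Partner A is `[CH2-:8]/[N+:1](C)=[CH:4]/[C:9](C)=O`, which bears N1, C4, C8 and C9, and partner B is `[CH:5]#[C:7]Cc1ncco1`, which bears C5 and C7. In partner A, N1 carries a methyl group and is bonded to both C4 and C8. C4 bears the acetyl group, whose carbonyl carbon is C9, and C8 is a bare methylene end. In partner B, C5 is the terminal carbon of the triple bond, and a methylene bridge links C7 to the oxazole ring. In the product, N1, C8, C7, C5 and C4 make up the ring, the bond between C5 and C7 is drawn double, and the double bond between N1 and C4 has become single. The bonds that must form are C4-C5 and C8-C7.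

What barrier might such a pair face? The forecaster reasoned that the acetyl group would conjugate with the ylide. The forecaster thought this would make the dipole less reactive and push the barrier upward. The forecaster judged the alkyne to be essentially unactivated. It reasoned that the oxazole ring would be too remote to polarize the triple bond much. The forecaster concluded that these two points should fix a figure for the barrier.

What would the two forming bonds look like? The forecaster reasoned that C8 would be the more electron-rich end of the ylide but would have to attack the more hindered internal carbon C7. It expected C4 to meet the open terminal carbon C5. The orbital of C5 was thought to extend farthest. The forecaster pictured C4-C5 as the more developed bond, and it expected C8-C7 to lag.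

Where on the path should the saddle point lie? The forecaster reasoned that a strongly exothermic ring closure and its chosen barrier should leave the transition state neither very early nor late. The forecaster concluded that the transition state should be central.

Now the energies. Unless the sentence names something else, read every energy as enthalpy at PBE0-D3(BJ)/def2-TZVP on geometries from B3LYP-D3(BJ)/def2-SVP in the gas phase and every barrier as measured from the complex of the two partners. On the geometries optimised at B3LYP-D3(BJ)/def2-SVP, the saddle point's and those of the minima on both sides, the barrier in enthalpy above the complex of the two partners in the gas phase comes to 8.5 kcal/mol at B3LYP-D3(BJ)/def2-SVP, 8.4 kcal/mol at B3LYP-D3(BJ)/6-31G(d), 10.1 kcal/mol at M06-2X/6-311+G(d,p), 9.3 kcal/mol at M06-2X/6-31G(d) and 7.9 kcal/mol at PBE0-D3(BJ)/def2-TZVP. The blind forecast of 13.0 kcal/mol for the barrier in enthalpy above the complex of the two partners at PBE0-D3(BJ)/def2-TZVP//B3LYP-D3(BJ)/def2-SVP in the gas phase turned out 5.1 kcal/mol too high. The step as a whole carries a -59.9 kcal/mol reaction energy between the minima at the two ends of the path, in enthalpy at PBE0-D3(BJ)/def2-TZVP//B3LYP-D3(BJ)/def2-SVP in the gas phase.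

What does reaching the saddle point cost each partner? The electronic distortion energy of partner A at B3LYP-D3(BJ)/def2-SVP in the gas phase, 7.7 kcal/mol, is smaller than that of partner B, 9.7 kcal/mol. Against that cost stands an electronic interaction energy of -17.1 kcal/mol between the two distorted partners at the transition state at B3LYP-D3(BJ)/def2-SVP in the gas phase.

Next comes the geometry of the saddle point. The optimised structure has C4-C5 at 2.45 Å at the transition state. The forecast of 2.25 Å for C4-C5 turned out 0.20 Å too short. At the other end of the ylide, the calculation has C8-C7 at 2.32 Å. The forecast of 2.45 Å for C8-C7 turned out 0.13 Å too long, which counts as a hit. The guess that C4-C5 would be the more developed bond does not hold, as it is the longer of the two. The finished ring has C4-C5 at 1.53 Å at the product end of the path and C8-C7 at 1.52 Å.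

Charge and bond order remain. By bond order is meant the Wiberg bond order in the IAO basis, by charge the IAO charge, at B3LYP-D3(BJ)/def2-SVP. Between the partners, partner A has given up 0.11 e of charge at the transition state, and partner B has taken up 0.11 e of charge at the transition state.

How far have the bonds come? The saddle point carries a C4-C5 bond order of 0.22 at the transition state and a C8-C7 bond order of 0.27. Elsewhere in the partners, the computed structure has a C5-C7 bond order of 2.58, a C4-C9 bond order of 1.16 and a C8-N1 bond order of 1.39. The path has a single stage, with a synchronicity of 0.91 at the transition state. C8-C7 and C4-C5 are about equally far along at the transition state. On average the two forming bonds stand at 25% of their change in bond order at the transition state. The blind forecast that the transition state would be central does not hold: this is an early transition state.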